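As drawn, the reacting atoms of the reactant `C=[C:9](C)[NH:2][CH:7](N)[N:1](C)C` form a chain: C9 carries a methylene end and a methyl group and is bonded to N2; N2 bears one hydrogen and links C9 to C7; C7 bears one hydrogen and an amino group as well as N2 and N1; and N1 carries two methyl groups. The products are `[H]/[N:2]=[CH:7]/N` and `C=[C:9](C)[N:1](C)C`. A carbon-nitrogen bond forms, two carbon-nitrogen bonds break and a carbon-nitrogen single bond becomes a double bond: this step and the other members of its class, steps that start from one molecule, taken from a public data set and computed anew, share this pattern of bonds. The class takes in which changing bonds share an atom and leaves out all else in a structure; in size the members go up to 10 non-hydrogen atoms. C9 is an alkene carbon, which makes the reactant an enamine with a secondary nitrogen at N2. N1 and C9 stand at the two ends of the stretch N1, C7, N2, C9. Along it, N1-C9 forms, N2-C9 breaks and C7-N1 breaks, while C7-N2 rises to a double bond. At the saddle point these four atoms form a ring of four atoms. One molecule gives two: a formamidine, with C7 doubly bonded to N2, and a tertiary enamine, in which C9 now bears N1 with its two methyl groups. In this class one molecule passes through the saddle point; its barriers here are measured from the minimum at the reactant end of the path, at B3LYP-D3(BJ)/def2-SVP, gas phase, on that level's own geometries and harmonic frequencies. A barrier with zero-point energy is the electronic barrier plus the change in the energy that vibrations retain at absolute zero. -2.6 kcal/mol: that is the correction of this step, whose barrier is 71.2 kcal/mol in electronic energy and 68.6 kcal/mol with zero-point energy. In the 156 steps counted for this class the median correction is -2.5 kcal/mol, four in five from -3.6 kcal/mol to -1.6 kcal/mol; this step's correction lies inside that range. An estimate for a further step of the class: its electronic barrier with 2.5 kcal/mol taken off, give or take 1.1 kcal/mol; at least four counted steps in five bear that out. For this step the median correction gives 68.7 kcal/mol, the computed barrier 68.6 kcal/mol: a gap of 0.1 kcal/mol, inside the margin.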